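`FC(F)(F)[C:3]#[N+:6][S-:7].N#CC[N:8]=[CH2:4]`

Here is the step for today, and you have two bonds to make in it, C3-N8 and S7-C4: `FC(F)(F)[C:3]#[N+:6][S-:7].N#CC[N:8]=[CH2:4]>>N#CC[N:8]1[C:3](C(F)(F)F)=[N:6][S:7][CH2:4]1`. Nothing on the drawing breaks outright, yet N8-C4 drops to a single bond, and C3-N6 is drawn triple on the left and double on the right.

Read the partners off the drawing. In `FC(F)(F)[C:3]#[N+:6][S-:7]` C3 carries the trifluoromethyl group and a triple bond to N6, N6 holds the formal plus charge, and S7 on N6 holds the formal minus charge. In `[CH2:4]=[N:8]CC#N` N8 is doubly bonded to C4, a methylene end, and N8 also carries the cyanomethyl group. So the two ends of one partner meet the two ends of the other: C3 goes to N8, and S7 goes to C4. Now count neighbours: C3 starts with two and ends with three, and S7 starts with one and ends with two. The product `N#CC[N:8]1[CH2:4][S:7][N:6]=[C:3]1C(F)(F)F` carries a five-membered ring. Trace that ring with your finger through C3, N6, S7, C4 and N8. The cyano group and the trifluoromethyl group come through unchanged in the drawing.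

As drawn, from left to right, this step is a 1,3-dipolar cycloaddition of a nitrile sulfide to an imine.

Two things stay open for you: how high the climb is, and where on the way its top lies. One convention before we go on: what follows is electronic energy at B3LYP-D3(BJ)/def2-SVP in the gas phase wherever nothing else is named, with each barrier counted from the complex of the two partners. A second one: by bond order is meant the Wiberg bond order in the IAO basis, by charge the IAO charge. The path runs in one stage.

Walk along the path from the reactant end, with your eyes on C3, N8, S7 and C4: at 2% of the stretch of the path in which the bonds change the electronic energy at B3LYP-D3(BJ)/def2-SVP in the gas phase is 2.1 kcal/mol above the complex of the two partners, with C3-N8 at 2.46 Å (bond order 0.07), S7-C4 at 3.11 Å (0.07).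

Where does the transition state lie? The transition state lies at 24% of the stretch of the path in which the bonds change.

How high does it stand? The climb comes out as a 4.6 kcal/mol barrier in electronic energy above the complex of the two partners at B3LYP-D3(BJ)/def2-SVP in the gas phase, and beside it stands a 7.6 kcal/mol barrier in electronic energy above the complex of the two partners at ωB97M-V/def2-TZVP//B3LYP-D3(BJ)/def2-SVP in the gas phase.

And how far along is that point in bond order? The two forming bonds have made 21% of their change in bond order at the transition state, on average: by that measure (under 40% early, over 60% late) it is early; where it lies on the way, in per cent of the stretch, is another measure.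

Go back to C3, N8, S7 and C4 once more: at 75% of the stretch of the path in which the bonds change the electronic energy at B3LYP-D3(BJ)/def2-SVP in the gas phase is 26.8 kcal/mol below the complex of the two partners, with C3-N8 at 1.45 Å (bond order 0.98), S7-C4 at 2.21 Å (0.77).

The point at 75% of that stretch is not the path's end: its energy stands 15.7 kcal/mol above the minimum at the product end of the path. The calculation gives a reaction energy in electronic energy between the minima at the two ends of the path at B3LYP-D3(BJ)/def2-SVP in the gas phase that comes to -42.5 kcal/mol. With the geometries unchanged, a better level, ωB97M-V/def2-TZVP, gives this step a reaction energy of -50.4 kcal/mol.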